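Which bonds have to be made and broken in `COC(OC)/[CH:9]=[CH:3]\[CH:8]=[CH:4]/[CH:2]=[C:6]=O>>COC(OC)[C@@H:9]1[CH:3]=[CH:8][CH:4]=[CH:2][C:6]1=O`?

As drawn, from left to right, this step is a six-electron ring closure of a dienylketene to a cyclohexa-2,4-dienone.

The bond to be made is C6-C9: this new bond joins the two ends of the unsaturated chain and closes the ring. No pair of atoms bonded in the reactant is separated in the product, and the breaking is confined to double bonds that become single ones. The reactant is an open chain running from C9 through C3, C8, C4 and C2 to C6, and it ends in a ketene unit, with C6 double-bonded to both C2 and oxygen. The product is a cyclic ketone with six carbon atoms in its ring and two carbon-carbon double bonds. C3-C9 drops to a single bond, C4-C8 drops to a single bond, and C6-C2 drops to a single bond. C8-C3 rises to a double bond, and C2-C4 rises to a double bond. At one reacting end, C9 carries a hydrogen and a carbon bearing two methoxy groups. In the product it has four single bonds and is a stereocentre, drawn with one configuration. At the other end, C6 carries no hydrogen, and in the product it is the ketone carbon, bonded to C2, C9 and oxygen.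

The energies are electronic, in the gas phase; one set of geometries, optimised at B3LYP-D3(BJ)/def2-SVP, serves both levels; each reaction energy is taken between the reactant and the product, each at its lowest located minimum. The reaction energy of this step is -27.6 kcal/mol at B3LYP-D3(BJ)/def2-SVP, -22.8 kcal/mol at B3LYP-D3(BJ)/def2-TZVP: the reaction energy shifts by +4.8 kcal/mol. In this class, with 127 steps counted, the median shift is +3.3 kcal/mol and eight of ten fall between +2.5 kcal/mol and +4.2 kcal/mol; among those counted, this step lies over that span. On a further step of the class, add 3.3 kcal/mol to its reaction energy at B3LYP-D3(BJ)/def2-SVP to estimate the one at B3LYP-D3(BJ)/def2-TZVP, usually to within 0.9 kcal/mol, that span's farthest reach from its median; the margin is on the shift between the two levels alone, not on how accurate either level is. Applied to this step, the rule turns -27.6 kcal/mol into -24.3 kcal/mol (plus 3.3 kcal/mol); the value computed at B3LYP-D3(BJ)/def2-TZVP is -22.8 kcal/mol, 1.5 kcal/mol away, outside the margin.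

How often such an estimate holds was counted on some computed cases of the class; for further cases it may hold less often.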